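I start with what the forecaster could see. It had the drawn structures, the list of bonds that change, the level and the medium. It had no number from the calculation.

I set the scene myself. Partner A is `C#C[C:4](C)([NH2:7])[C:8]#C`, which bears H7, C4, N7 and C8, and partner B is `C[C:3]#[N:5]`, which bears C3 and N5. The whole step is `C[C:3]#[N:5].C#C[C:4](C)([C:8]#C)[NH2:7]>>[H]/[N:7]=[C:4](\C)C#C.C#[C:8]/[C:3](C)=[N:5]\[H]`. I go through the bonds one by one. C8-C3 forms. N5-H7 forms. C4-C8 breaks. N7-H7 breaks. An ethynyl group and a hydrogen both move from one molecule to the other. The reacting atoms form a ring of six atoms at the transition state.

Now the forecast. The forecaster reasoned that a carbon with a directional orbital could not bridge two partners as gently as a hydrogen can. It thought the nitrile carbon a weak electrophile, so it expected the breaking at the quaternary carbon to be paid for before the new carbon-carbon bond gave much back. On that reasoning the barrier should be high. The forming carbon-carbon bond should still be long at the saddle point. The forecaster thought the hydrogen transfer the easier part, and it expected the amine's bond to hydrogen to be clearly stretched. The forecaster judged the exchange to be roughly thermoneutral, so it expected a transition state that would be neither early nor late.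

I turn to the optimised saddle point. It is a true one, with a single imaginary frequency of 637i cm-1. I go to the carbon-carbon contact. The geometry has C8-C3 measuring 1.63 Å at the transition state. For this distance, the forecast of 2.15 Å for C8-C3 was 0.52 Å too long. I commit to that and move to the hydrogen. On the amine side I find N7-H7 measuring 1.13 Å. The forecast of 1.25 Å for N7-H7 was 0.12 Å too long, which counts as a hit. The other two distances complete the ring: C4-C8 measuring 1.95 Å and N5-H7 measuring 1.45 Å.

How far have the bonds come? I need a definition here: by bond order is meant the Wiberg bond order in the IAO basis, by charge the IAO charge, at B3LYP-D3(BJ)/def2-SVP. Then, bond by bond, C8-C3 has covered 73% of the way to its product bond order at the transition state, and C4-C8 has covered 54% of the way to its product bond order. By this measure, the forecaster's guess that the breaking of C4-C8 would run ahead of the forming of C8-C3 does not hold. For the two bonds to hydrogen, N7-H7 has covered 32% of the way to its product bond order, and N5-H7 has covered 31% of the way to its product bond order. Over the set, the four forming and breaking bonds have made 47% of their change in bond order on average. On where the saddle point lies, the blind forecast that the transition state would be central holds: the saddle point is central.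

The energies remain. One convention: energies are given in electronic energy at ωB97M-V/def2-TZVP//B3LYP-D3(BJ)/def2-SVP in the gas phase, unless something else is named, and a barrier is counted from the complex of the two partners. The two ends of the path differ by a reaction energy in electronic energy between the minima at the two ends of the path at ωB97M-V/def2-TZVP//B3LYP-D3(BJ)/def2-SVP in the gas phase that comes to 9.7 kcal/mol. At this level and between these minima, the step is more uphill than the roughly thermoneutral exchange that the forecaster expected. Next I split the climb into parts. The 48.6 kcal/mol of electronic energy to distort partner A, the 26.6 kcal/mol of electronic energy to distort partner B and the electronic interaction energy of -34.2 kcal/mol between them add up to the barrier of 41.0 kcal/mol in electronic energy above the separated molecules at B3LYP-D3(BJ)/def2-SVP in the gas phase. Finally the climb from the complex, for which the calculation gives a barrier of 64.1 kcal/mol in electronic energy above the complex of the two partners at ωB97M-V/def2-TZVP//B3LYP-D3(BJ)/def2-SVP in the gas phase. Against that number, the blind forecast of 48.0 kcal/mol for the barrier in electronic energy above the complex of the two partners at ωB97M-V/def2-TZVP//B3LYP-D3(BJ)/def2-SVP in the gas phase was 16.1 kcal/mol too low.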